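The bonds to be made and broken are read from the reaction as drawn, `CC(=O)[C:3]#[N+:5][O-:7].C1C[C:8](=[O:1])C1>>CC(=O)[C:3]1=[N:5][O:7][C:8]2(CCC2)[O:1]1`. As drawn, from left to right, this step is a 1,3-dipolar cycloaddition of a nitrile oxide to a carbonyl group. On the left side stand two molecules. The nitrile oxide `CC(=O)[C:3]#[N+:5][O-:7]` carries a triple bond between C3 and N5, a formal positive charge on N5 and a formal negative charge on O7, and an acetyl group stands on C3. The second molecule is cyclobutanone, `[O:1]=[C:8]1CCC1`, whose carbonyl group is the double bond between C8 and O1; C8 is a member of its four-membered carbocycle. On the right side stands one molecule, `CC(=O)[C:3]1=[N:5][O:7][C:8]2(CCC2)[O:1]1`. Two bonds are new in it: C3-O1 forms between the nitrile carbon and the carbonyl oxygen, and O7-C8 forms between the oxide oxygen and the carbonyl carbon. As drawn, the step severs no pair of atoms outright; the multiple bonds give way: C3-N5 is drawn double on the product side, and O1-C8 drops to a single bond. The formal charges on N5 and O7 are gone. The atoms C3, N5, O7, C8 and O1 make up a five-membered ring with two oxygens, one nitrogen and two carbons. C8 is a spiro centre, shared by this ring and the four-membered carbocycle. The class is one in which two molecules become one; both reaction energies are taken between the separate, relaxed molecules of the two sides, the reactant side's energy being taken off the product side's; the geometries, the harmonic frequencies and the energies all come from one level, B3LYP-D3(BJ)/def2-SVP in the gas phase. This step has an electronic reaction energy of -31.6 kcal/mol; with zero-point energy it stands at -27.9 kcal/mol: a correction of +3.7 kcal/mol. Zero-point energy is what vibrations hold even at absolute zero; one molecule made from two has more vibrations than the two had together. For the 22,029 computed steps of whatever class in which two molecules become one, the largest with 28 non-hydrogen atoms, the median correction is +4.5 kcal/mol, four in five from +3.4 kcal/mol to +5.6 kcal/mol; without a class to go by, the estimate is the electronic reaction energy plus 4.5 kcal/mol, give or take 1.1 kcal/mol. That margin comes from the classes counted, most of them cycloadditions, and holds less often outside them. Set apart as this class, 73 counted steps show a median correction of +3.8 kcal/mol, with +3.1 kcal/mol to +4.8 kcal/mol for four in five; this step lies inside that range. The reaction energy with zero-point energy of a further step of this class is estimated by its electronic reaction energy plus 3.8 kcal/mol, the margin being 1.0 kcal/mol, as far as that range reaches from the median; both margins are on the correction between the two kinds of energy, neither on the level's own error. Worked on this step, the rule by the count of molecules gives -27.1 kcal/mol; computed: -27.9 kcal/mol; 0.8 kcal/mol apart, inside the count's margin of 1.1 kcal/mol. The class's rule yields -31.6 kcal/mol plus 3.8 kcal/mol, that is -27.8 kcal/mol, and leaves 0.1 kcal/mol to the computed -27.9 kcal/mol: inside the class's margin of 1.0 kcal/mol; on this step the class's rule is the closer of the two. B3LYP-D3(BJ)/def2-SVP puts this step's electronic reaction energy too high: on the same geometries ωB97M-V/def2-TZVP gives -39.4 kcal/mol.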